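Exam question: for the step `N#C[C:5]1=[CH:6]CCC1=O.C[C:4](=[O:8])[O:2][OH:3]>>N#C[C@:5]12C(=O)CC[C@H:6]1[O:3]2.C[C:4]([OH:8])=[O:2]`, how high is the barrier and what does the transition state look like?

The forecaster saw the two structures, the bonds that change, the level and the medium, and it saw no number of the calculation. The step drawn here, read from left to right, is an epoxidation of an alkene by a peracid (the Prilezhaev reaction). Partner A is `N#C[C:5]1=[CH:6]CCC1=O`, which bears C5 and C6, and partner B is `C[C:4](=[O:8])[O:2][OH:3]`, which bears H3, O2, O3, C4 and O8. The ring of partner A has five atoms. C5 bears the cyano group and is joined to the ketone carbon, while C6 bears one hydrogen and is joined to a methylene group. In partner B, O3 bears H3 and is joined to O2, and O2 is joined to C4, which also carries O8 and a methyl group. Read off the drawing, C5-O3 and C6-O3 form, O3-O2 and O3-H3 break, and H3-O8 forms.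

The forecaster reasoned that the alkene would be a poor nucleophile, with the cyano group and the ketone depleting its pi system. The forecaster expected these groups to raise the barrier above that of a plain cycloalkene. The forecaster expected O3 to lean toward C6 and to lag at C5 and thought C5-O3 would be the longer of the two forming bonds. An electron-poor alkene should demand a more developed electrophile, and that should leave O3-O2 stretched beyond its normal length. The forecaster judged that the deactivated alkene would shift the transition state later than for an electron-rich olefin. Oxygen transfer would still stay balanced between the partners, and the forecaster concluded that the transition state would be central.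

Now to the optimised saddle point. At the carbon bearing the cyano group, the calculation has C5-O3 measuring 2.27 Å at the transition state, and the product has C5-O3 measuring 1.44 Å at the product end of the path. The blind forecast of 2.25 Å for C5-O3 at the transition state is 0.02 Å shorter than the calculated value and counts as a hit. The peroxide bond starts with O3-O2 measuring 1.43 Å at the reactant end of the path and reaches O3-O2 measuring 1.78 Å at the transition state. The forecast of 1.85 Å for O3-O2 is 0.07 Å longer than the calculated value and counts as a hit. The second forming bond to oxygen stands with C6-O3 measuring 1.80 Å, and the hydrogen in transit sits between O3-H3 measuring 1.02 Å and H3-O8 measuring 1.61 Å.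

How far has each bond come? Here the charges are IAO charges and the bond orders are of Wiberg's kind, in the IAO basis, at B3LYP-D3(BJ)/def2-SVP. On the carbon side, C6-O3 has covered 51% of the way to its product bond order at the transition state, and C5-O3 has covered 23% of the way to its product bond order. For the peroxide bond, O3-O2 has covered 43% of the way to its product bond order. The hydrogen shift gives a pair of figures: O3-H3 has covered 13% of the way to its product bond order, and H3-O8 has covered 13% of the way to its product bond order. The several forming and breaking bonds have made 29% of their change in bond order on average. The blind forecast that the transition state would be central does not hold: this is an early transition state. In outline, along the path the bonds change in one stage, with a synchronicity of 0.68 at the transition state. Of the two bonds to carbon, along the path C6-O3 changes before C5-O3. For the hydrogen, along the path H3-O8 and O3-H3 change together.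

As for charge, partner A has given up 0.15 e of charge at the transition state, and partner B has taken up 0.15 e of charge at the transition state. Among the frontier orbitals, the gap from the HOMO of partner A to the LUMO of partner B at B3LYP-D3(BJ)/def2-SVP, 7.0 eV, is larger than the gap from the HOMO of partner B to the LUMO of partner A at B3LYP-D3(BJ)/def2-SVP, 5.4 eV.

Energies come next, and the level is ωB97M-V/def2-TZVP//B3LYP-D3(BJ)/def2-SVP in the gas phase and the energies are given in electronic energy, unless something else is named; a barrier is counted from the complex of the two partners. The step as a whole comes with a reaction energy in electronic energy between the minima at the two ends of the path at ωB97M-V/def2-TZVP//B3LYP-D3(BJ)/def2-SVP in the gas phase that comes to -46.0 kcal/mol. Split by partner, the electronic distortion energy of partner A at B3LYP-D3(BJ)/def2-SVP in the gas phase, 5.2 kcal/mol, is smaller than that of partner B, 21.4 kcal/mol. Next comes a barrier of 21.7 kcal/mol in electronic energy above the complex of the two partners at B3LYP-D3(BJ)/def2-SVP in the gas phase. The 5.2 kcal/mol of electronic energy to distort partner A, the 21.4 kcal/mol of electronic energy to distort partner B and the electronic interaction energy of -11.5 kcal/mol between them add up to the barrier of 15.1 kcal/mol in electronic energy above the separated molecules at B3LYP-D3(BJ)/def2-SVP in the gas phase. One caution: in a basis of this size each partner borrows the other's basis functions once the two are close, which lowers the complex and the transition state by a few kcal/mol against the separated molecules (basis-set superposition). Now the climb itself. The calculation arrives at a barrier of 33.3 kcal/mol in electronic energy above the complex of the two partners at ωB97M-V/def2-TZVP//B3LYP-D3(BJ)/def2-SVP in the gas phase. The blind forecast of 24.0 kcal/mol for the barrier in electronic energy above the complex of the two partners at ωB97M-V/def2-TZVP//B3LYP-D3(BJ)/def2-SVP in the gas phase lies 9.3 kcal/mol under the calculated value.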